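The forecaster could see two drawn molecules, the list of bonds that change, and the method to be used. It could see no energy, no distance and no charge from the calculation.

What do the structures show? Partner A is `C=[CH:4]C`, which bears C4 and H4, and partner B is `N[NH2:7]`, which bears N7 and H7. C4 is the middle carbon of the alkene and bears a methyl group. N7 is joined to a second nitrogen. In the product `C=[C:4](C)[NH:7]N` the nitrogen N7 stands on C4 where H4 once stood, and H4 and H7 leave as `[H][H]`. C4-N7 forms and H4-H7 forms. C4-H4 breaks and N7-H7 breaks. The four reacting atoms close a ring of four at the transition state.

How high did the forecaster think the climb would be? The forecaster reasoned that nothing in either molecule helps the exchange. It thought that the bond from the alkene carbon to its hydrogen should be strong. The forecaster judged the nitrogen a fair nucleophile, but it expected poor overlap where the two hydrogens meet in the tight ring. A very large barrier was therefore expected.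

Where did the forecaster expect the saddle point to lie? The forecaster assumed that the bonds given up should outweigh the bonds won. The transition state should then look like the products, it reasoned. It pictured the carbon-nitrogen bond as substantially formed yet still stretched beyond its final length. The nitrogen-hydrogen bond was expected to be pulled out past its resting length.

Now the calculation, beginning with the geometry of the ring. For the new bond to nitrogen the optimised saddle point has a C4-N7 distance of 1.50 Å at the transition state, against a C4-N7 distance of 1.40 Å at the product end of the path. On this length, the blind forecast of 1.85 Å for C4-N7 at the transition state is 0.35 Å longer than the calculated value.

What of the bond that the nitrogen gives up? The path starts with an N7-H7 distance of 1.02 Å at the reactant end of the path, and the saddle point shows an N7-H7 distance of 1.09 Å at the transition state. The forecast of 1.35 Å for N7-H7 is 0.26 Å longer than the calculated value.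

The other two distances complete the ring. The computed structure has a C4-H4 distance of 1.83 Å and an H4-H7 distance of 1.47 Å. The motion across the top has a single imaginary frequency of 1063i cm-1, and H4-H7 makes up 62% of the stretching of the four forming and breaking bonds in the imaginary mode.

How high is the saddle point? A word on the convention is needed here: what follows is electronic energy at B3LYP-D3(BJ)/def2-SVP in the gas phase wherever nothing else is named, with each barrier counted from the complex of the two partners. The cost of bending the molecules is unevenly spread, for the electronic distortion energy of partner A at B3LYP-D3(BJ)/def2-SVP in the gas phase, 98.0 kcal/mol, is larger than that of partner B, 8.0 kcal/mol. Against this stands an electronic interaction energy of -30.8 kcal/mol between the two distorted partners at the transition state at B3LYP-D3(BJ)/def2-SVP in the gas phase. The climb itself comes out as a barrier in electronic energy above the complex of the two partners at B3LYP-D3(BJ)/def2-SVP in the gas phase that comes to 80.4 kcal/mol. Set against that number, the blind forecast of 90.0 kcal/mol for the barrier in electronic energy above the complex of the two partners at B3LYP-D3(BJ)/def2-SVP in the gas phase lies 9.6 kcal/mol over the calculated value.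

How far have the bonds come at the top? Here the charges are IAO charges and the bond orders are of Wiberg's kind, in the IAO basis. For the two bonds at carbon, C4-N7 stands at 81% of its change in bond order at the transition state, and C4-H4 stands at 69% of its change in bond order. For the two bonds at H7, N7-H7 stands at 28% of its change in bond order, and H4-H7 stands at 17% of its change in bond order. Across the ring, the four forming and breaking bonds have made 49% of their change in bond order on average. As to the place of the saddle point on the path, the blind forecast that the transition state would be late does not hold: this is a central transition state.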